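`C[CH:1]=[C:8]=O.C1CC([CH:7]=[O:6])C1>>C[C@@H:1]1[C:8](=O)[O:6][C@@H:7]1C1CCC1`

`O=[C:8]=[CH:1]F.C1CC([CH:7]=[O:6])C1>>O=[C:8]1[C@H:1](F)[C@H:7](C2CCC2)[O:6]1`

The two reactions drawn here belong to one class: read from left to right, each is a [2+2] cycloaddition of a ketene with a carbonyl compound to a beta-lactone.

One group separates the two drawings: C1 of the ketene carries a methyl group in the methyl member and a fluorine atom in the fluoro member. The ketene in each is a short cumulated chain, with C1 double-bonded to C8 and C8 double-bonded to its oxygen; C1 also holds one hydrogen. The partner is the same molecule in both reactions, cyclobutanecarbaldehyde, an aldehyde whose carbon C7 is double-bonded to O6 and carries one hydrogen and the cyclobutyl ring. Two bonds form in each reaction: C1-C7 and C8-O6. No bond breaks as drawn. C1-C8 drops to a single bond, and C7-O6 drops to a single bond. The changed group therefore sits directly on a reacting atom, one that gains a bond to the aldehyde carbon. Each product is a lactone built on a four-membered ring. Its ring runs through C1, C8, O6 and C7, and C8 keeps its oxygen as a carbonyl group. In the products, C1 bears the methyl group or the fluorine atom, and C7 bears the cyclobutyl ring.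

The zero of both barriers is the separated molecules; both media are asked on one set of geometries, optimised in the gas phase; the kind of energy and the level stay the same throughout: electronic energy, at B3LYP-D3(BJ)/def2-SVP; no lower barrier is named where the two lie within 1.0 kcal/mol.

In the gas phase the calculation gives 18.6 kcal/mol for the methyl member and 12.0 kcal/mol for the fluoro member, a gap of 6.6 kcal/mol with the fluoro member as the lower.

The methyl member comes to a barrier of 18.9 kcal/mol in a conductor-like polarizable continuum model of toluene, the fluoro member to one of 11.6 kcal/mol, a gap of 7.3 kcal/mol with the fluoro member as the lower.

Going from the gas phase to the conductor-like model of toluene, the barrier of the methyl member moves by +0.3 kcal/mol, that of the fluoro member by -0.4 kcal/mol; the fluoro member's barrier less the methyl member's makes a gap of -6.6 kcal/mol before the change and of -7.3 kcal/mol after, a move of 0.7 kcal/mol.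

Taking the counted pairs of the class together, 458 pairs of 356 reactions, barriers move by 0.5 kcal/mol in the median, gaps by 0.3 kcal/mol, each taken without its sign; in eight of ten pairs the gap moves by 0.7 kcal/mol at most; where the gap is called in the gas phase, in 335 pairs, the order holds in the conductor-like model of toluene in 318, turns in none and is too close to call in 17; this pair is among those counted.

Should a further pair of this class come up, the estimate of the gap in the conductor-like model of toluene is the gap in the gas phase, to within 0.7 kcal/mol in eight cases of ten; a barrier by itself moves by 0.5 kcal/mol in the median, more than a gap (0.3 kcal/mol) but less than twice as far; none of these numbers says how accurate the continuum model is.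

This pair's gap moves by 0.7 kcal/mol, within the 0.7 kcal/mol that eight of ten keep; and the order stands: the lower barrier is the fluoro member's in the gas phase and in the conductor-like model of toluene.

How often such an estimate holds was counted on some computed cases of the class; for further cases it may hold less often.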